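`COc1cccc([C:8]2=[C:6](C)[CH2:9][S@@:1](=O)[O:3][CH2:7]2)c1`

Two bonds have to break: C9-S1 and C7-O3. Nothing new joins atoms that were apart. I write the step down: `COc1cccc([C:8]2=[C:6](C)[CH2:9][S@@:1](=O)[O:3][CH2:7]2)c1>>COc1cccc([C:8]([C:6](C)=[CH2:9])=[CH2:7])c1.O=[S:1]=[O:3]`. The step drawn here, read from left to right, is a retro-hetero-Diels-Alder loss of sulfur dioxide from a sultine to a diene.

I read the reactant on its own: `COc1cccc([C:8]2=[C:6](C)[CH2:9][S@@:1](=O)[O:3][CH2:7]2)c1`. The sultine is a ring of six atoms. I walk round it: S1, O3, C7, C8, C6, C9, and back to S1. S1 carries a second oxygen outside the ring. C9 and C7 are the two methylene carbons. C9 sits on S1. C7 sits on O3. C6-C8 is the double bond of the ring. C6 carries a methyl group. C8 carries the benzene ring with its methoxy group.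

Now I cut the ring at the two breaking bonds. It comes apart into two pieces. The four carbons C9, C6, C8 and C7 stay joined as a chain. S1 and O3 stay joined as well. I do the bookkeeping for the chain. C6-C8 drops to a single bond. C9-C6 rises to a double bond. C8-C7 rises to a double bond. That gives the diene, `[CH2:9]=[C:6](C)[C:8](=[CH2:7])c1cccc(OC)c1`, with C9 and C7 as its methylene ends. The methyl group stays on C6, and the benzene ring stays on C8. On the other side, O3-S1 rises to a double bond. S1 leaves with both oxygens, as `O=S=O`. Every ring atom sits on a bond that changes.

That settles the drawing. Now I follow the path from the reactant end, and I fix my terms. What follows is electronic energy at B3LYP-D3(BJ)/def2-SVP in the gas phase wherever nothing else is named, with each barrier counted from the minimum at the reactant end of the path. Bond orders are Wiberg bond orders in the IAO basis.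

I look at the two breaking bonds, C9-S1 and C7-O3: at 24% of the stretch of the path in which the bonds change the electronic energy at B3LYP-D3(BJ)/def2-SVP in the gas phase is 12.9 kcal/mol above the minimum at the reactant end of the path, with C9-S1 at 2.10 Å (bond order 0.60), C7-O3 at 1.81 Å (0.60).

Where does the transition state lie? The transition state comes at 39% of the stretch of the path in which the bonds change.

How high is it? The saddle point carries a 15.1 kcal/mol barrier in electronic energy above the minimum at the reactant end of the path at B3LYP-D3(BJ)/def2-SVP in the gas phase. Beside it stands a 19.6 kcal/mol barrier in electronic energy above the minimum at the reactant end of the path at ωB97M-V/def2-TZVP//B3LYP-D3(BJ)/def2-SVP in the gas phase.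

How far have the two breaking bonds come at that saddle point? The two breaking bonds have made 53% of their change in bond order at the transition state, on average: by that measure (under 40% early, over 60% late) it is central; where it lies on the way, in per cent of the stretch, is another measure. The path runs in one stage.

I go back to C9-S1 and C7-O3 and read them once more: at 98% of the stretch of the path in which the bonds change the electronic energy at B3LYP-D3(BJ)/def2-SVP in the gas phase is 6.7 kcal/mol above the minimum at the reactant end of the path, with C9-S1 at 2.70 Å (bond order 0.12), C7-O3 at 2.69 Å (0.05). At 98% of that stretch the path is not yet at its end: the energy there lies 2.8 kcal/mol above the minimum at the product end of the path. The calculation gives a 3.9 kcal/mol reaction energy in electronic energy between the minima at the two ends of the path at B3LYP-D3(BJ)/def2-SVP in the gas phase.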